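Let's begin with what you can read straight off the drawing: `CO[C:5](=[CH2:7])[O:6][CH2:4][C:3](c1ccc(C#N)cc1)=[CH2:9]>>CO[C:5]([CH2:7][CH2:9][C:3](c1ccc(C#N)cc1)=[CH2:4])=[O:6]`. On the left, C5 carries a methoxy group, the methylene end C7 and O6. O6 leads through C4 to C3, and C3 carries a 4-cyanophenyl ring and the methylene end C9. Now swap that ring for a 4-pyridyl ring and you have `C=C(OC)OCC(=C)c1ccncc1`. Nothing else in the molecule differs.

Which bonds must change? C7-C9 forms and O6-C4 breaks, and the reacting atoms make a ring of six atoms. And where does the varied ring sit? It sits on C3, which is bonded to both C4 and C9. C3 itself stands in neither of the two bonds that form and break, so the change lies right next to the reacting ends.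

What would you guess from the structures alone? The forecaster reasoned that C3 would carry little of the developing charge. It thought that the 4-cyanophenyl ring would give up slightly more of its conjugation on the way to the transition state. It expected small effects that largely cancel. It also expected the two barriers to lie close together, with the 4-pyridyl member very slightly lower.

Unless something else is named, an energy here is an electronic energy at ωB97M-V/def2-TZVP on geometries from B3LYP-D3(BJ)/def2-SVP in the gas phase and a barrier is counted from the reactant at its lowest located minimum. The blind forecast that the two barriers would come out about the same does not hold: the barrier in electronic energy above the reactant at its lowest located minimum at ωB97M-V/def2-TZVP//B3LYP-D3(BJ)/def2-SVP in the gas phase for the 4-pyridyl member, 23.9 kcal/mol, is higher than that for the 4-cyanophenyl member, 22.4 kcal/mol. On the width of the gap, the blind forecast of 0.4 kcal/mol for the gap between the two barriers in electronic energy above the reactant at its lowest located minimum at ωB97M-V/def2-TZVP//B3LYP-D3(BJ)/def2-SVP in the gas phase came out 1.1 kcal/mol too small. Put as a single difference, the barrier in electronic energy above the reactant at its lowest located minimum at ωB97M-V/def2-TZVP//B3LYP-D3(BJ)/def2-SVP in the gas phase of the 4-cyanophenyl member lies 1.5 kcal/mol below that of the 4-pyridyl member.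

Now you can look inside each transition state. Bond orders are Wiberg bond orders in the IAO basis, at B3LYP-D3(BJ)/def2-SVP. How far has each member taken C7-C9, the bond that forms, and O6-C4, the bond that breaks? The two members are about the same in the mean share of their change in bond order that the two forming and breaking bonds have made, the share of its change in bond order that C7-C9 has made, the share of its change in bond order that O6-C4 has made and the synchronicity, all at the transition state. And where on the path does the saddle point stand? The transition state is early in both members.

Where does the step end for each member? The reaction energy in electronic energy between the reactant and the product, each at its lowest located minimum at ωB97M-V/def2-TZVP//B3LYP-D3(BJ)/def2-SVP in the gas phase for the 4-pyridyl member, -37.2 kcal/mol, and that for the 4-cyanophenyl member, -37.0 kcal/mol, are about the same.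

One more pair of barriers remains for you to read, from the energies of the geometry step itself. The barrier in electronic energy above the reactant at its lowest located minimum at B3LYP-D3(BJ)/def2-SVP in the gas phase for the 4-pyridyl member, 20.5 kcal/mol, is higher than that for the 4-cyanophenyl member, 18.3 kcal/mol.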